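`O=[C:2]1[CH2:4][CH:6]=[CH:8][C@H:7](c2ncco2)[O:1]1>>O=[C:2]=[O:1].c1coc(/[CH:7]=[CH:8]\[CH:6]=[CH2:4])n1`

`O=[C:2]1[CH2:4][CH:6]=[CH:8][C@H:7](c2ccc(C(F)(F)F)cc2)[O:1]1>>O=[C:2]=[O:1].FC(F)(F)c1ccc(/[CH:7]=[CH:8]\[CH:6]=[CH2:4])cc1`

Taken from left to right as drawn, the one reaction is a retro-hetero-Diels-Alder loss of carbon dioxide from a 3,6-dihydro-2-pyranone to a diene and so is the other.

The oxazol-2-yl member and the 4-(trifluoromethyl)phenyl member start from the same six-membered ring, made up of O1, C2, C4, C6, C8 and C7, and break it at the same two places. The left-hand side of each is a single molecule. C2 is the carbonyl carbon of a ring ester, bonded to the ring oxygen O1 and to the methylene carbon C4. C6 and C8 carry the one double bond of the ring. C7 is a stereocentre with one hydrogen, bonded to O1 and C8, and it carries the group. The right-hand side of each is two molecules: carbon dioxide and an open-chain diene.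

C4-C2 breaks and C7-O1 breaks. O1-C2 rises to a double bond, and C2 and O1 end up in the carbon dioxide with the carbonyl oxygen. In the carbon chain, C4-C6 rises to a double bond, C8-C7 rises to a double bond and C6-C8 drops to a single bond. The stereocentre at C7 is gone.

The one group that is changed stands on C7, an atom whose bonds change, on both sides of the reaction. On the left that carbon holds O1; on the right it is one end of the diene. In the oxazol-2-yl member the group is a five-membered ring with one oxygen and one nitrogen, joined to C7 through the carbon between them. In the 4-(trifluoromethyl)phenyl member it is a benzene ring, and its trifluoromethyl group stands further off, on the ring carbon opposite the one joined to C7.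

Reaction energies are ranked with their signs, the more negative being the lower, and not ranked at 1.0 kcal/mol or less apart; the same structures, those optimised at B3LYP-D3(BJ)/def2-SVP, are used at both levels; both reaction energies are defined alike: the difference between the separate, relaxed molecules of the two sides, with the left-hand side subtracted; the reaction energies compared are electronic ones, for the gas phase.

The reaction energies at B3LYP-D3(BJ)/def2-SVP are -5.7 kcal/mol (the oxazol-2-yl member) and -1.1 kcal/mol (the 4-(trifluoromethyl)phenyl member); the oxazol-2-yl member's reaction energy is the lower of the two, by 4.6 kcal/mol.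

For the reaction energy at ωB97M-V/def2-TZVP the calculation returns -2.7 kcal/mol for the oxazol-2-yl member and 0.4 kcal/mol for the 4-(trifluoromethyl)phenyl member: the oxazol-2-yl member is lower in reaction energy by 3.1 kcal/mol.

Subtracting the oxazol-2-yl member's reaction energy from the 4-(trifluoromethyl)phenyl member's gives the energy of a formal exchange: the 4-(trifluoromethyl)phenyl member's reaction forwards, the oxazol-2-yl member's backwards.

From B3LYP-D3(BJ)/def2-SVP to ωB97M-V/def2-TZVP, +3.0 kcal/mol is the shift of the oxazol-2-yl member's reaction energy and +1.5 kcal/mol that of the 4-(trifluoromethyl)phenyl member's; the difference between the two changes by 1.5 kcal/mol, from +4.6 kcal/mol to +3.1 kcal/mol.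

For 387 pairs from 306 reactions of the class, this change of level shifts a reaction energy by 1.3 kcal/mol and the difference within a pair by 0.4 kcal/mol, median sizes; in eight pairs out of ten the difference changes by at most 1.2 kcal/mol; 285 pairs can be ranked at B3LYP-D3(BJ)/def2-SVP, and at ωB97M-V/def2-TZVP the ranking is unchanged in 254, reversed in none and lost, as too close, in 31; that count includes this pair.

Given a further pair from this class, the difference at ωB97M-V/def2-TZVP can be put equal to the one at B3LYP-D3(BJ)/def2-SVP, a rule that is off by 1.2 kcal/mol or less eight times out of ten; of the 285 ranked pairs the ranking survives in 254; the 0.4 kcal/mol of a difference compares with 1.3 kcal/mol for a reaction energy on its own: at least double; the accuracy of either level is not what these counts test.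

Held against that rule, this pair's difference changes by 1.5 kcal/mol, outside the rule's 1.2 kcal/mol; the oxazol-2-yl member stays the lower member, at B3LYP-D3(BJ)/def2-SVP and at ωB97M-V/def2-TZVP.

How often such an estimate holds was counted on some computed cases of the class; for further cases it may hold less often.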